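`CC[CH:1]=[N+:8]=[N-:3].c1coc([C:5]#[CH:6])n1>>CC[C@@H:1]1[N:8]=[N:3][C:5](c2ncco2)=[CH:6]1`

`COC(=O)[CH:1]=[N+:8]=[N-:3].c1coc([C:5]#[CH:6])n1>>COC(=O)[C@H:1]1[N:8]=[N:3][C:5](c2ncco2)=[CH:6]1`

The two reactions drawn here belong to one class: read from left to right, each is a 1,3-dipolar cycloaddition of a diazo compound to an alkyne.

In both the ethyl member and the methoxycarbonyl member the alkyne is the same molecule: a five-membered oxazole ring with a terminal alkyne on the ring carbon that lies between its nitrogen and its oxygen. The alkyne carbon attached to that ring is C5, and the terminal carbon, which carries a hydrogen, is C6. The other partner in each case is a diazo compound, a chain of three atoms in which C1 is double-bonded to the central N8, and N8 is double-bonded to the terminal N3; N8 carries the formal positive charge and N3 the negative one. C1 also holds one hydrogen. In both reactions C1-C6 forms and N3-C5 forms. No drawn bond breaks. C1-N8 drops to a single bond, and the triple bond C6-C5 drops to a double bond. The one group that is changed sits on C1, an atom that gains a bond: an ethyl group in the ethyl member, whose diazo partner is diazopropane, and a methoxycarbonyl group in the methoxycarbonyl member, whose diazo partner is methyl diazoacetate. Each product is a five-membered ring of C1, N8, N3, C5 and C6, with one double bond between N8 and N3 and another between C5 and C6. The oxazole ring stays on C5, and C1 keeps its hydrogen and the changed group.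

No structure is optimised anew for either level: the geometries are those of B3LYP-D3(BJ)/def2-SVP; either member's barrier starts from the separated molecules; which barrier is the lower is said only for gaps over 1.0 kcal/mol; the barriers are given in electronic energy, in the gas phase. For the ethyl member the barrier at M06-2X/def2-TZVP is 11.9 kcal/mol, for the methoxycarbonyl member it is 19.2 kcal/mol: the two lie 7.3 kcal/mol apart, and the ethyl member has the lower barrier. The ethyl member comes to a barrier of 10.9 kcal/mol at ωB97M-V/def2-TZVP, the methoxycarbonyl member to one of 17.4 kcal/mol, a gap of 6.5 kcal/mol with the ethyl member as the lower. The change from M06-2X/def2-TZVP to ωB97M-V/def2-TZVP moves the ethyl member's barrier by -1.0 kcal/mol and the methoxycarbonyl member's by -1.8 kcal/mol; the methoxycarbonyl member's barrier less the ethyl member's makes a gap of +7.3 kcal/mol before the change and of +6.5 kcal/mol after, a move of 0.8 kcal/mol. Over 329 counted pairs, made of 315 reactions of this class, 1.7 kcal/mol is the median size of a barrier's move and 0.2 kcal/mol that of a gap's; eight of ten gaps move by 0.5 kcal/mol or less; 252 of the pairs have a gap that is called at M06-2X/def2-TZVP: at ωB97M-V/def2-TZVP the order is kept in 239 of these, turned round in none and too close to call in 13; the count takes in this pair too. Turning to a further pair of the class, the estimate of the gap at ωB97M-V/def2-TZVP is the gap at M06-2X/def2-TZVP, to within 0.5 kcal/mol in eight cases of ten; the barriers themselves move at least twice as far: 1.7 kcal/mol in the median against 0.2 kcal/mol; none of these numbers says how accurate either level is. For this pair the gap's move is 0.8 kcal/mol: beyond the 0.5 kcal/mol that covers eight cases of ten; and the order stands: the lower barrier is the ethyl member's at M06-2X/def2-TZVP and at ωB97M-V/def2-TZVP.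

How often such an estimate holds was counted on some computed cases of the class; for further cases it may hold less often.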